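`[CH3:9][OH:4].Cc1cccc(/[CH:1]=[N:8]/C)c1`

Two bonds to make, H9-C1 and H4-N8, and two to break, H9-C9 and O4-H4, stand in this drawing: `[CH3:9][OH:4].Cc1cccc(/[CH:1]=[N:8]/C)c1>>[CH2:9]=[O:4].Cc1cccc([CH2:1][NH:8]C)c1`. The step drawn here, read from left to right, is an uncatalysed transfer of two hydrogens from an alcohol to an imine. The alcohol on the left, `[CH3:9][OH:4]`, is methanol: C9 carries H9 and two further hydrogens, and its oxygen O4 carries H4. The imine, `C/[N:8]=[CH:1]/c1cccc(C)c1`, has a double bond between C1 and N8 and is drawn as the E isomer. C1 carries one hydrogen and a benzene ring with a methyl group meta to C1, and N8 carries a methyl group. H9 passes from C9 to C1, and H4 passes from O4 to N8. C9-O4 rises to a double bond in `[CH2:9]=[O:4]`, formaldehyde, where C9 has two hydrogens and O4 has none. C1-N8 drops to a single bond in `C[NH:8][CH2:1]c1cccc(C)c1`, an amine. In that product C1 is a methylene carbon between the ring and N8, holding the former H9 and its original hydrogen, and N8 carries the former H4, its methyl group and C1. Both levels are run on one set of geometries, from B3LYP-D3(BJ)/def2-SVP; by reaction energy is meant the difference between the separate, relaxed molecules of the two sides; the energies are electronic, in the gas phase. This step's reaction energy is 3.3 kcal/mol at B3LYP-D3(BJ)/def2-SVP and 5.5 kcal/mol at B3LYP-D3(BJ)/def2-TZVP: the reaction energy shifts by +2.2 kcal/mol. In this class, with 168 steps counted, the median shift is +2.1 kcal/mol, with eight of ten between +1.2 kcal/mol and +3.2 kcal/mol; this step, one of those counted, lies inside that span. For a further step of this class, the reaction energy at B3LYP-D3(BJ)/def2-TZVP is estimated as the one at B3LYP-D3(BJ)/def2-SVP plus 2.1 kcal/mol, usually to within 1.1 kcal/mol (how far the span above reaches from its median); what the margin covers is the shift's spread among the counted steps, not the error of either level. On this step: 3.3 kcal/mol plus 2.1 kcal/mol gives 5.4 kcal/mol; the value computed at B3LYP-D3(BJ)/def2-TZVP is 5.5 kcal/mol, 0.1 kcal/mol away, inside the margin.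

How often such an estimate holds was counted on some computed cases of the class; for further cases it may hold less often.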